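`[H]/N=[CH:3]/[CH:8](C)[C:1](=[O:9])[NH2:5]`

Three bonds carry this step: N5-C3 forms, while C8-C3 breaks and C1-N5 breaks. The whole reaction is `[H]/N=[CH:3]/[CH:8](C)[C:1](=[O:9])[NH2:5]>>C[CH:8]=[C:1]=[O:9].[H]/N=[CH:3]/[NH2:5]`. What do the drawn structures say before any number is asked for? In the reactant `[H]/N=[CH:3]/[CH:8](C)[C:1](=[O:9])[NH2:5]`, C8 holds a methyl group, the imine carbon C3 and the amide carbon C1. C1 bears the oxygen O9 and the amino nitrogen N5. In the products, N5 sits on C3, giving `[H]/N=[CH:3]/[NH2:5]`, and C8, C1 and O9 remain as `C[CH:8]=[C:1]=[O:9]`. C3, C8, C1 and N5 are therefore the four atoms that close a ring at the saddle point. The amino group changes its carbon partner, and the imine carbon changes from a carbon neighbour to a nitrogen neighbour.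

The sceptic's opening question is geometric: how long are the three bonds at the saddle point? The calculation gives N5-C3 at 1.61 Å and C8-C3 at 1.85 Å and C1-N5 at 1.56 Å at the transition state.

Lengths of unlike bonds are hard to set against each other, so what scale can be used? Here the charges are IAO charges and the bond orders are of Wiberg's kind, in the IAO basis, at B3LYP-D3(BJ)/def2-SVP on the data set's geometries. On how much of each bond is present, the calculation finds that the bond order of C8-C3 at the transition state, 0.59, is smaller than that of C1-N5, 0.78, and it gives N5-C3 with a bond order of 0.74 at the transition state. How far has each bond come between its reactant value and its product value? By the calculation, N5-C3 has made 61% of its change in bond order, C8-C3 has made 41% of its change in bond order, and C1-N5 has made 37% of its change in bond order. Which bond stands out? N5-C3 is further along than C8-C3 at the transition state. And the two breaking bonds, set against each other? The calculation finds that at the transition state, C8-C3 and C1-N5 are about equally far along. How evenly is the change spread over the ring? The calculation gives a synchronicity of 0.84 at the transition state. Does the saddle point look like either side? By the calculation, the three forming and breaking bonds have made 46% of their change in bond order on average at the transition state, and the transition state is central.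

What of the carbon-carbon bond that is drawn single in the reactant and double in the ketene product? The calculation gives C8-C1 with a bond order of 1.11 at the transition state.

Only now does the cost matter, and a convention is needed for it: the level is B3LYP-D3/TZVP in the gas phase and the energies are given in electronic energy, unless something else is named; a barrier is counted from the reactant as the data set optimised it on its own. The energies are the RGD1 data set's own, at B3LYP-D3/TZVP; the set assigned the saddle point to this reaction with a trained classifier and reports no path followed from it at a DFT level; bond orders and charges are ours, at B3LYP-D3(BJ)/def2-SVP on the data set's geometries. How high is the climb? The calculation gives a 77.0 kcal/mol barrier in electronic energy at B3LYP-D3/TZVP in the gas phase (above the reactant as the data set optimised it on its own). How do the two sides compare? The calculation gives a reaction energy of 34.7 kcal/mol in electronic energy at B3LYP-D3/TZVP in the gas phase (between the molecules of the two sides, each as the data set optimised it on its own). What remains is the way back, for which the calculation gives a reverse barrier of 42.3 kcal/mol in electronic energy at B3LYP-D3/TZVP in the gas phase (above the separate products, each as the data set optimised it on its own).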